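`c1c(ccc(c1)[CH2:8][CH:6]1[CH2:2][CH2:4][N:1]([C:3](C#Cc2cc3nc([nH]c3cc2)O)(C)C)[CH2:5][CH2:7]1)F`

Both sides of this step share the same atoms in the same order: the fluorobenzyl arm on C6, and on N1 the fully substituted carbon C3, which carries its methyl groups and the alkyne leading to a hydroxy-substituted benzimidazole. A student asks what it costs this ring to move, and the answer begins at the drawing: `c1c(ccc(c1)[CH2:8][CH:6]1[CH2:2][CH2:4][N:1]([C:3](C#Cc2cc3nc([nH]c3cc2)O)(C)C)[CH2:5][CH2:7]1)F`. No bond forms or breaks: this is a piperidine ring passing out of its chair. The moving part is the ring itself, C5-C7-C6-C2-C4-N1, with C5 bonded back to N1. Structures and energies were obtained with OrbMol v2 (a neural network potential). Watch N1 and C6, the ring atoms that carry the substituents. C8 on C6 is equatorial and C3 on N1 is equatorial in the starting chair.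

The forecaster began from the ordinary cost of taking a saturated nitrogen ring from chair to twist-boat, a cost paid mainly by forcing torsions through eclipsing at a half-chair-like geometry. The nitrogen seemed to help a little, having fewer hydrogens to eclipse and the freedom to flatten. C3 looked likely to crowd the hydrogens on C4 and C5 even from its equatorial seat, leaving the starting chair somewhat strained and N1 a little flattened already. Twisting promised to relieve part of that crowding, and N1 could adjust cheaply, which led the forecaster to trim both the barrier and the end energy below the parent values. The fluorobenzyl arm was judged too remote from N1 to matter much, with at most a small penalty if the twist form pushed it toward a flagpole-like position. The alkyne and the bicyclic unit were taken as spectators, with no hydrogen bond to the ring available. The forecaster therefore committed to a barrier just under the parent value and a twist-boat sitting somewhat nearer the chair than in the parent ring.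

Here is what the calculation found. A chair stands at the start and a twist-boat at the end. Counting starts at the first minimum, with gas-phase electronic energy, unless noted. The ring pays an 11.3 kcal/mol barrier in electronic energy. The barrier rests on one initial conformer. The same climb costs a barrier of 11.2 kcal/mol in free energy at 298 K, low modes after Grimme. Counted from the start, the final form is 6.1 kcal/mol higher in electronic energy. In free energy at 298 K the end lies at 6.7 kcal/mol against the start. From its end point the ring faces a barrier of 5.2 kcal/mol in electronic energy for the way back. In the chair the sum of the three bond angles at N1 is about 335°, at the saddle point 344°, in the twist-boat about 340°. The ring's puckering amplitude reads 0.58 Å at the saddle point, against 0.58 Å in the chair and 0.77 Å in the twist-boat. The potential approximates ωB97M-V/def2-TZVPD. Now the forecast can be scored. On the barrier in electronic energy the forecaster gave 9.5 kcal/mol, which is 1.8 kcal/mol too low. On end minus start in electronic energy the forecaster offered 4.6 kcal/mol, which is 1.5 kcal/mol too low. This is the first leg of a ring inversion; the way on to the other chair was not computed.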